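The trifluoromethyl member: `CC(C)[C:8]#[N+:2][O-:9].FC(F)(F)[C:7]#[CH:3]>>CC(C)[c:8]1[n:2][o:9][cH:3][c:7]1C(F)(F)F`

The ethoxy member: `CC(C)[C:8]#[N+:2][O-:9].CCO[C:7]#[CH:3]>>CCO[c:7]1[c:8](C(C)C)[n:2][o:9][cH:3]1`

As drawn, from left to right, either reaction is a 1,3-dipolar cycloaddition of a nitrile oxide to an alkyne.

One swap separates the two structures: the group on C7 of the alkyne is trifluoromethyl in the trifluoromethyl member and ethoxy in the ethoxy member. Everything else is shared. The nitrile oxide is the same molecule in both, `CC(C)[C:8]#[N+:2][O-:9]`: an isopropyl group on C8, a triple bond from C8 to N2, and a single bond from N2 to O9, with the positive formal charge on N2 and the negative one on O9. Each alkyne is terminal: C3 carries a hydrogen, and C7 carries the group. In both reactions two bonds form, C8-C7 and O9-C3, and as drawn no bond breaks. C8-N2 and C7-C3, drawn triple in the reactants, become ring bonds. Note the position: C7 is an end of the new bond C8-C7, so the swapped group sits directly on an atom that gains a bond, with its own attachment to C7 intact. Each product is an isoxazole, a ring of five atoms running C8, N2, O9, C3, C7. Isopropyl stays on C8, hydrogen stays on C3, and C7 bears trifluoromethyl in `CC(C)c1nocc1C(F)(F)F` and ethoxy in `CCOc1conc1C(C)C`.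

The numbers compared are electronic energies in the gas phase; one set of geometries, from B3LYP-D3(BJ)/def2-SVP, serves both levels; gaps of 1.0 kcal/mol or less are left uncalled; the two barriers have the same kind of zero: the separated molecules.

The trifluoromethyl member's barrier stands at 12.5 kcal/mol and the ethoxy member's at 18.0 kcal/mol at M06-2X/def2-TZVP; the gap is 5.5 kcal/mol, and the lower barrier is the trifluoromethyl member's.

At ωB97M-V/def2-TZVP the barrier is 9.5 kcal/mol for the trifluoromethyl member and 14.8 kcal/mol for the ethoxy member: the trifluoromethyl member has the lower barrier, by 5.3 kcal/mol.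

Going from M06-2X/def2-TZVP to ωB97M-V/def2-TZVP, the barrier of the trifluoromethyl member moves by -3.0 kcal/mol, that of the ethoxy member by -3.2 kcal/mol; the gap between the two, counted as the ethoxy member's barrier less the trifluoromethyl member's, changes from +5.5 kcal/mol to +5.3 kcal/mol, by 0.2 kcal/mol.

For the 343 pairs counted in this class, which 235 reactions make up, the same change of level moves a barrier by 3.1 kcal/mol in the median and a pair's gap by 0.2 kcal/mol, sizes without sign; eight of ten gaps move by 0.5 kcal/mol or less; the order that is called at M06-2X/def2-TZVP, in 170 pairs, stands at ωB97M-V/def2-TZVP in 153, is turned round in none and is too close to call in 17; this pair is one of those counted.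

Should a further pair of this class come up, take the gap at M06-2X/def2-TZVP as the estimate of the gap at ωB97M-V/def2-TZVP, usually to within 0.5 kcal/mol; against a gap's 0.2 kcal/mol, a barrier's own median move is 3.1 kcal/mol: twice as much or more; how true either level is lies outside these numbers.

This pair's gap moves by 0.2 kcal/mol, within the allowance of 0.5 kcal/mol; the trifluoromethyl member has the lower barrier at M06-2X/def2-TZVP and at ωB97M-V/def2-TZVP alike: the order holds.

How often such an estimate holds was counted on some computed cases of the class; for further cases it may hold less often.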